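The question asks which bonds change in the reaction `C/[N+:8]([CH2-:4])=[CH:6]\C#N.CC(=O)N[CH:5]=[CH2:2]>>CC(=O)N[C@H:5]1[CH2:4][N:8](C)[C@@H:6](C#N)[CH2:2]1` and how high the barrier of that step stands. As drawn, from left to right, this step is a 1,3-dipolar cycloaddition of an azomethine ylide to an alkene.

The cyano group sits directly on C6 of the ylide `[CH2-:4]/[N+:8](C)=[CH:6]/C#N`, and the methyl group sits on N8, the central atom of the chain C4, N8, C6. N8 carries the formal positive charge and is drawn with a double bond to C6, which also bears one hydrogen. C4 is a methylene end with the formal negative charge, and its only bond to a heavy atom goes to N8. In the alkene `[CH2:2]=[CH:5]NC(C)=O`, C5 bears one hydrogen and the nitrogen of an acetamide group, and that nitrogen keeps its own hydrogen. C2, at the other end of the double bond, is a bare methylene end with no substituent. The two reacting atoms of the ylide thus differ by the cyano group, and the two of the alkene differ by the acetamide nitrogen.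

Two bonds form in this step. C6-C2 joins the cyano-bearing carbon of the ylide to the methylene end of the alkene, and C4-C5 joins the methylene end of the ylide to the carbon that bears the acetamide nitrogen. C2-C5 and C6-N8 each drop to a single bond. All atoms of both molecules remain in the product, and the transition state of this step has the endo shape.

The product `CC(=O)N[C@@H:5]1[CH2:2][C@H:6](C#N)[N:8](C)[CH2:4]1` is a neutral five-membered ring of N8, C4, C5, C2 and C6. Its two new stereocentres are C5, with the acetamide nitrogen, and C6, with the cyano group.

Both barriers are electronic energies in the gas phase, counted from the complex of the two partners, on geometries from B3LYP-D3(BJ)/def2-SVP. From the separated molecules this step's barrier at B3LYP-D3(BJ)/def2-SVP reads -0.2 kcal/mol: the minus sign means that the saddle point lies below them; they first bind to a complex 13.0 kcal/mol below them, and from that complex the barriers here are counted. Keep basis-set superposition in mind: with a double-zeta basis, partners that sit close use each other's basis functions, so the complex and the saddle point both come out a few kcal/mol too low relative to the separated molecules. The barrier of this step: 12.8 kcal/mol at B3LYP-D3(BJ)/def2-SVP; 13.0 kcal/mol at B3LYP-D3(BJ)/def2-TZVP; the move, +0.2 kcal/mol. The 308 steps of its class computed alike show +1.4 kcal/mol in the median for that change, eight of ten between +0.8 kcal/mol and +1.9 kcal/mol: this step lies under the lower end of that span. In eight of ten or more of these steps the class's median, added to the barrier at B3LYP-D3(BJ)/def2-SVP, gave the barrier at B3LYP-D3(BJ)/def2-TZVP to within 0.6 kcal/mol: on a next step of the class computed alike allow for that much. For this step the sum is 14.2 kcal/mol and the barrier at B3LYP-D3(BJ)/def2-TZVP 13.0 kcal/mol: 1.2 kcal/mol apart, outside the allowance; taken as it is, the barrier at B3LYP-D3(BJ)/def2-SVP misses that at B3LYP-D3(BJ)/def2-TZVP by 0.2 kcal/mol; this step is itself among the 308 steps counted.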